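`[H]/N=[C:9]([C:2](=O)O)/[C:7](O)=[CH:5]\O`

C2-C5 has to be made and C2-C9 has to be broken in the step `[H]/N=[C:9]([C:2](=O)O)/[C:7](O)=[CH:5]\O>>N=[C:9]=[C:7](O)[CH:5](O)[C:2](=O)O`. The steps of its class are taken from two public data sets and computed anew: those in which the same pattern of bonds between the same elements forms, breaks and changes in order. The reactant is an open chain of four carbon atoms, running C2, C9, C7, C5, and neither structure carries a formal charge. C2 is the carbon of a carboxylic acid group, with one doubly bonded oxygen and one hydroxyl group, and its remaining bond goes to C9. C9 bears an imine nitrogen by a double bond, that nitrogen carries one hydrogen, and C9 itself carries no hydrogen: its two single bonds go to C2 and C7. C7 bears a hydroxyl group and is doubly bonded to C5. C5 bears a hydroxyl group and one hydrogen, so C7 and C5 make up an enediol unit. All four reacting atoms are carbon. The three hydroxyl groups, the doubly bonded oxygen on C2 and the nitrogen stay on the atoms that bear them as drawn, and reactant and product are isomers. C2 is detached from C9 and attached to C5, and it keeps both of its oxygen atoms. In the same step C7-C9 rises to a double bond and C7-C5 drops to a single bond. At the saddle point the reacting atoms form a ring of four atoms. The product is a ketenimine, with the nitrogen, C9 and C7 in a row joined by two double bonds, and C5 is now a saturated carbon bearing hydroxyl, hydrogen and the carboxylic acid group. Both barriers are electronic energies in the gas phase, counted from the minimum at the reactant end of the path, on geometries from B3LYP-D3(BJ)/def2-SVP. This step's barrier is 83.5 kcal/mol at M06-2X/def2-TZVP and 84.4 kcal/mol at ωB97M-V/def2-TZVP: it moves by +0.9 kcal/mol. That move has a median of +0.4 kcal/mol in its class (808 steps computed alike) and runs from -1.1 kcal/mol to +2.2 kcal/mol in eight of ten: this step lies inside that span. A small median move, +0.4 kcal/mol: what counts on a next step of this class computed alike is the allowance, 1.8 kcal/mol around the barrier at M06-2X/def2-TZVP with the median added: it held in eight of ten or more of these steps. For this step too the sum came within the allowance: 83.9 kcal/mol, 0.5 kcal/mol from its barrier at ωB97M-V/def2-TZVP; with nothing added the two barriers lie 0.9 kcal/mol apart; this step is itself among the 808 steps counted.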